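`C[C:8]1(C)[CH:2]=[CH:4][CH:5]=[C:9](F)[S:1]1>>C[C:8](C)=[CH:2]/[CH:4]=[CH:5]\[C:9](F)=[S:1]`

`CCO[C:9]1=[CH:5][CH:4]=[CH:2][C:8](C)(C)[S:1]1>>CCO[C:9](/[CH:5]=[CH:4]\[CH:2]=[C:8](C)C)=[S:1]`

The two reactions drawn here belong to one class: read from left to right, each is a six-electron ring opening of a 2H-thiopyran, in which the bond from sulfur to the saturated ring carbon breaks, to an open-chain thiocarbonyl compound with a cis middle double bond.

The same skeleton runs through the fluoro member and the ethoxy member. Each starts as a six-membered ring of one sulfur and five carbons: S1 is bonded to C8 and to C9, and the chain from C8 passes through C2, C4 and C5 to reach C9. C8 is the saturated ring carbon and carries two methyl groups. The ring double bonds lie between C2 and C4 and between C5 and C9. In both reactions one bond breaks, S1-C8, and none forms between atoms that were apart. The rest of the ring changes its drawn bonds: S1-C9, C8-C2 and C4-C5 each rise to a double bond, while C2-C4 and C5-C9 each drop to a single bond. The one group that differs sits on C9: a fluorine atom in the fluoro member, an ethoxy group, bonded through its oxygen, in the ethoxy member. C9 is the other carbon bonded to S1, and the group stands on an atom whose bond to sulfur becomes double, one atom along from the bond that breaks. Each product is a chain: at one end C8 with its two methyl groups, doubly bonded to C2; at the other end the thiocarbonyl carbon C9, doubly bonded to S1 and holding the fluorine or the ethoxy group.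

Both kinds of energy are computed on one set of geometries, optimised at B3LYP-D3(BJ)/def2-SVP, with the harmonic frequencies from there; every barrier below is computed at B3LYP-D3(BJ)/def2-SVP in the gas phase; for either member a barrier is the height above the reactant at its lowest located minimum; gaps of 1.0 kcal/mol or less are left uncalled; for the free energies every molecule counts as an ideal gas at 1 atm and 298.15 K. In electronic energy, the fluoro member has a barrier of 18.7 kcal/mol and the ethoxy member one of 16.4 kcal/mol: the ethoxy member has the lower barrier, by 2.3 kcal/mol. For the fluoro member the barrier in free energy is 17.2 kcal/mol, for the ethoxy member it is 15.3 kcal/mol; between the two lies a gap of 1.9 kcal/mol, the ethoxy member being the lower. From electronic energy to free energy the fluoro member's barrier moves by -1.5 kcal/mol and the ethoxy member's by -1.1 kcal/mol; the gap between the two, counted as the ethoxy member's barrier less the fluoro member's, changes from -2.3 kcal/mol to -1.9 kcal/mol, by 0.4 kcal/mol. Taking the counted pairs of the class together, 263 pairs of 242 reactions, by size, the median move is 1.6 kcal/mol for a barrier and 0.2 kcal/mol for a gap, and eight gaps of ten move by 0.7 kcal/mol or less; the order that is called in electronic energy, in 160 pairs, stands in free energy in 150, is turned round in none and is too close to call in 10; this pair is one of those counted. For a further pair of this class, the gap in free energy is usually found within 0.7 kcal/mol of the gap in electronic energy; a single barrier is another matter: its median move, 1.6 kcal/mol, is at least twice the gap's, 0.2 kcal/mol; these numbers are on the change of the kind of energy alone, not on how true the harmonic treatment is. Worked on this pair: a move of 0.4 kcal/mol, within the allowance of 0.7 kcal/mol; the pair's order holds: the ethoxy member has the lower barrier in electronic energy and in free energy.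

How often such an estimate holds was counted on some computed cases of the class; for further cases it may hold less often.

Outside that comparison, on the same geometries, the more reliable ωB97M-V/def2-TZVP gives electronic barriers of 26.6 kcal/mol for the fluoro member and 25.4 kcal/mol for the ethoxy member. In free energy, by the same corrections as above, they become 25.1 kcal/mol for the fluoro member and 24.3 kcal/mol for the ethoxy member, so there the two barriers are too close to rank.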